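Faced with `[CH2:3]=[O+:1][O-:7].COC(=O)[C:8](F)=[CH2:2]>>COC(=O)[C@@:8]1(F)[O:7][O:1][CH2:3][CH2:2]1`, the forecaster thought that the three-atom unit on the left would add across the carbon-carbon double bond on the right.

The step drawn here, read from left to right, is a 1,3-dipolar cycloaddition of a carbonyl oxide to an alkene.

Partner A is `[CH2:3]=[O+:1][O-:7]`, which bears O1, C3 and O7, and partner B is `[CH2:2]=[C:8](F)C(=O)OC`, which bears C2 and C8. Two bonds form, C3-C2 and O7-C8. C3-O1 drops to a single bond and C2-C8 drops to a single bond. The product holds a five-membered ring of two adjacent oxygens and three carbons. C8 carries the fluorine and the ester group from start to finish, and C2 is a methylene end in partner B.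

What barrier should the complex of the two partners face? The forecaster reasoned that the carbonyl oxide would be a high-energy species. It argued that its frontier orbitals would lie very close to those of the electron-poor alkene. The forecaster concluded that the climb from the complex should be low.

Which forming bond should be the shorter at the saddle point? The forecaster pictured C3 as the electrophilic end of the dipole attacking the open methylene carbon C2. It expected electron density to drain from the alkene toward the peroxidic oxygens. That flow should leave partial positive character on C8, and the fluorine there should carry it where the ester would not. The forecaster concluded that the carbon-carbon bond should run ahead of the oxygen-carbon bond, which would leave C3-C2 the shorter contact and O7-C8 the longer one.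

How early should the saddle point come? The forecaster expected a strongly exothermic reaction. It reasoned that a low barrier and such a release of energy should give an early transition state. Both forming bonds would still be long there.

How high is the climb in the calculation? The level is ωB97M-V/def2-TZVP//B3LYP-D3(BJ)/def2-SVP in the gas phase and the energies are given in electronic energy, unless something else is named; a barrier is counted from the complex of the two partners. The path has a single stage. Over that path the calculation finds a -67.5 kcal/mol reaction energy in electronic energy between the minima at the two ends of the path at ωB97M-V/def2-TZVP//B3LYP-D3(BJ)/def2-SVP in the gas phase. With the saddle point and the minima on both sides kept as optimised at B3LYP-D3(BJ)/def2-SVP, the barrier in electronic energy above the complex of the two partners in the gas phase comes to 1.8 kcal/mol at B3LYP-D3(BJ)/def2-SVP, 2.9 kcal/mol at M06-2X/6-31G(d), 0.7 kcal/mol at PBE0-D3(BJ)/def2-SVP, 3.3 kcal/mol at ωB97X-D/6-311+G(d,p) and 2.8 kcal/mol at ωB97M-V/def2-TZVP. The blind forecast of 7.0 kcal/mol for the barrier in electronic energy above the complex of the two partners at ωB97M-V/def2-TZVP//B3LYP-D3(BJ)/def2-SVP in the gas phase was 4.2 kcal/mol too high.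

What does reaching the saddle point ask of each partner, and what comes back? The electronic distortion energy of partner A at B3LYP-D3(BJ)/def2-SVP in the gas phase, 3.2 kcal/mol, and that of partner B, 2.9 kcal/mol, are about the same. Facing that cost stands an electronic interaction energy of -14.9 kcal/mol between the two distorted partners at the transition state at B3LYP-D3(BJ)/def2-SVP in the gas phase.

What do the forming bonds measure at the saddle point? The optimised structure has C3-C2 measuring 2.39 Å at the transition state. The forecast of 2.15 Å for C3-C2 was 0.24 Å too short. The oxygen-carbon contact comes in with O7-C8 measuring 2.44 Å. The forecast of 2.45 Å for O7-C8 was 0.01 Å too long, which counts as a hit. In the finished ring the calculation has C3-C2 measuring 1.53 Å at the product end of the path and O7-C8 measuring 1.39 Å.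

How far along is the saddle point on the way to that ring? Charges are IAO charges and bond orders are Wiberg bond orders in the IAO basis, at B3LYP-D3(BJ)/def2-SVP. The two forming bonds carry C3-C2 with a bond order of 0.23 at the transition state and O7-C8 with a bond order of 0.15. The bonds drawn double in the partners stand at C3-O1 with a bond order of 1.45 and C2-C8 with a bond order of 1.63. C3-C2 has covered 21% of the way to its product bond order, and O7-C8 has covered 13% of the way to its product bond order. The two forming bonds have made 17% of their change in bond order on average. The same structure carries a synchronicity of 0.76 at the transition state. The blind forecast that the transition state would be early holds: the saddle point is early.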